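I read the drawing first: `C1CC1[N+:1](=[CH2:2])[O-:9].c1cc([C:5]#[CH:8])co1>>c1cc([C:5]2=[CH:8][CH2:2][N:1](C3CC3)[O:9]2)co1`. N1 carries a cyclopropyl group and O9. C2, next to it, is a methylene end with nothing else on it. C8 is the terminal alkyne carbon and bears only its hydrogen. C5 carries the furan ring. Two bonds form, C2-C8 and O9-C5, and a five-membered ring closes. C2-N1 drops to a single bond. C8-C5 is drawn triple on the left and double on the right.

As drawn, from left to right, this step is a 1,3-dipolar cycloaddition of a nitrone to an alkyne.

I have two questions: how high is the barrier, and how far down does the step lead? The forecaster reasoned that neither partner had a strong electron-withdrawing group. It reasoned that the electronic matching would be only moderate. The forecaster expected a barrier like that of other unactivated pairs of dipole and alkyne. For the energy of the step, the forecaster reasoned that two pi bonds would be traded for two sigma bonds. It expected a downhill step, since the alkyne pi bond should be weak and the new alkene would stay conjugated to the furan. It thought the lost delocalization of the nitrone would temper that.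

I turn to the numbers now. The level is ωB97M-V/def2-TZVP//B3LYP-D3(BJ)/def2-SVP in the gas phase, the energies are given in electronic energy and a barrier is counted from the separated molecules, unless something else is named. The calculation finds a barrier of 11.9 kcal/mol in electronic energy above the separated molecules at ωB97M-V/def2-TZVP//B3LYP-D3(BJ)/def2-SVP in the gas phase. The blind forecast of 14.0 kcal/mol for the barrier in electronic energy above the separated molecules at ωB97M-V/def2-TZVP//B3LYP-D3(BJ)/def2-SVP in the gas phase came out 2.1 kcal/mol too high.

Next I walk through the kinds of energy, one at a time. My first stop is a barrier of 12.9 kcal/mol in electronic energy with zero-point energy above the separated molecules at ωB97M-V/def2-TZVP//B3LYP-D3(BJ)/def2-SVP in the gas phase. My second is a barrier of 12.5 kcal/mol in enthalpy above the separated molecules at ωB97M-V/def2-TZVP//B3LYP-D3(BJ)/def2-SVP in the gas phase. Then I reach a barrier of 25.3 kcal/mol in free energy (harmonic, 1 atm) above the separated molecules at ωB97M-V/def2-TZVP//B3LYP-D3(BJ)/def2-SVP in the gas phase.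

The low modes are the next thing to treat. The treatment after Grimme gives each vibration an entropy between that of a harmonic oscillator and that of a free rotor, closer to the rotor the softer the vibration, while zero-point energy and enthalpy stay harmonic. With it I get a barrier of 26.2 kcal/mol in free energy (low modes after Grimme, 1 atm) above the separated molecules at ωB97M-V/def2-TZVP//B3LYP-D3(BJ)/def2-SVP in the gas phase.

The standard state comes after that. The harmonic treatment now gives a barrier of 23.4 kcal/mol in free energy (harmonic, 1 M) above the separated molecules at ωB97M-V/def2-TZVP//B3LYP-D3(BJ)/def2-SVP in the gas phase. The Grimme treatment gives a barrier of 24.3 kcal/mol in free energy (low modes after Grimme, 1 M) above the separated molecules at ωB97M-V/def2-TZVP//B3LYP-D3(BJ)/def2-SVP in the gas phase.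

Now I keep the geometries and change the method. One set of structures, the saddle point and the minima on both sides as optimised at B3LYP-D3(BJ)/def2-SVP, gives a barrier in electronic energy above the separated molecules in the gas phase of 6.7 kcal/mol at B3LYP-D3(BJ)/def2-SVP, 5.7 kcal/mol at B3LYP-D3(BJ)/6-31G(d), 11.2 kcal/mol at B3LYP-D3(BJ)/def2-TZVP, 9.4 kcal/mol at ωB97X-D/def2-SVP and 11.9 kcal/mol at ωB97M-V/def2-TZVP. I take the shifts one by one. First, in electronic energy in the gas phase, the change from B3LYP-D3(BJ)/def2-SVP to B3LYP-D3(BJ)/def2-TZVP//B3LYP-D3(BJ)/def2-SVP raises the barrier, counted from the separated molecules, by 4.5 kcal/mol. Second, in electronic energy in the gas phase, the change from B3LYP-D3(BJ)/def2-SVP to ωB97X-D/def2-SVP//B3LYP-D3(BJ)/def2-SVP raises the barrier, counted from the separated molecules, by 2.7 kcal/mol. Third, in electronic energy in the gas phase, the change from B3LYP-D3(BJ)/def2-SVP to B3LYP-D3(BJ)/6-31G(d)//B3LYP-D3(BJ)/def2-SVP moves the barrier, counted from the separated molecules, by 1.0 kcal/mol: the two values count as about the same.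

That leaves the end of the step. The step has a reaction energy of -43.1 kcal/mol in electronic energy between the minima at the two ends of the path at ωB97M-V/def2-TZVP//B3LYP-D3(BJ)/def2-SVP in the gas phase. I also note a reaction energy of -39.8 kcal/mol in electronic energy between the minima at the two ends of the path at B3LYP-D3(BJ)/def2-SVP in the gas phase. I finish with a reaction energy of -52.6 kcal/mol in electronic energy between the separate, relaxed molecules of the two sides at ωB97M-V/def2-TZVP//B3LYP-D3(BJ)/def2-SVP in the gas phase. The blind forecast of -38.0 kcal/mol for the reaction energy in electronic energy between the separate, relaxed molecules of the two sides at ωB97M-V/def2-TZVP//B3LYP-D3(BJ)/def2-SVP in the gas phase came out 14.6 kcal/mol too high.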